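`C[C:7]#[N+:2][C-:4](c1cccc(F)c1)[CH:8]=[CH2:3]`

Take the step below: at what distance do C7 and C3 stand at its saddle point?

The reaction as drawn is `C[C:7]#[N+:2][C-:4](c1cccc(F)c1)[CH:8]=[CH2:3]>>C[C:7]1=[N:2][C:4](c2cccc(F)c2)=[CH:8][CH2:3]1`.

As drawn, from left to right, this step is a 1,5-electrocyclisation of a C-vinyl nitrile ylide.

Reading the left side atom by atom, C7 carries a methyl group and is triple-bonded to N2, which is drawn cationic. N2 is joined to C4, which is drawn anionic. C4 bears a fluorophenyl group and a vinyl group, whose inner carbon is C8 and whose methylene end is C3. On the right the product holds a five-membered ring. Only one bond is new: C7-C3 forms, and nothing breaks outright. The rest is a reshuffling of the drawn multiple bonds. C7-N2 is drawn triple on the left and double on the right, C8-C3 drops to a single bond, and C4-C8 rises to a double bond. Three questions stand open. How far has the new bond come at the saddle point? What has happened by then to the bonds around it? And does charge shift between the two carbons that join?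

The charges are IAO charges and the bond orders are of Wiberg's kind, in the IAO basis, at B3LYP-D3(BJ)/def2-SVP.

The optimised saddle point has C7-C3 measuring 2.42 Å at the transition state and a C7-C3 bond order of 0.31. The new bond ends with C7-C3 measuring 1.51 Å at the product end of the path. C7-C3 stands at 24% of its change in bond order at the transition state.

Along the vinyl unit, the same structure shows a C4-C8 bond order of 1.29 and a C8-C3 bond order of 1.60. Around the nitrogen, which links the two halves of the chain, it shows a C7-N2 bond order of 1.95 and a C4-N2 bond order of 1.31.

Now the two carbons that join. The path starts from C7 with a charge of 0.01 e at the reactant end of the path, beside C3 with a charge of -0.31 e. Next along the path comes C7 with a charge of 0.08 e at the transition state, beside C3 with a charge of -0.32 e.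

Where between the two ends does the saddle point lie, and does the bonding change in one sweep or in parts? The transition state is early, and along the path the bonds change in one stage.

That leaves the height of the climb and the place where the step ends. Energies are given in electronic energy at M06-2X/def2-TZVP//B3LYP-D3(BJ)/def2-SVP in the gas phase, unless something else is named, and a barrier is counted from the reactant at its lowest located minimum.

Across the functionals tried in the calculation, on the geometries optimised at B3LYP-D3(BJ)/def2-SVP, the saddle point's and those of the minima on both sides, the barrier in electronic energy above the reactant at its lowest located minimum in the gas phase comes to 11.5 kcal/mol at B3LYP-D3(BJ)/def2-SVP, 11.0 kcal/mol at M06-2X/6-31G(d), 9.0 kcal/mol at ωB97M-V/def2-TZVP, 11.4 kcal/mol at ωB97X-D/def2-SVP and 11.7 kcal/mol at M06-2X/def2-TZVP.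

Does a surrounding continuum alter the climb? Going from the gas phase to the SMD (solvation model based on density) continuum model of acetonitrile at B3LYP-D3(BJ)/def2-SVP, in electronic energy, moves the barrier, counted from the reactant at its lowest located minimum, by 0.4 kcal/mol, which counts as about the same.

For the other solvent treated, going from the gas phase to the SMD (solvation model based on density) continuum model of toluene at B3LYP-D3(BJ)/def2-SVP, in electronic energy, moves the barrier, counted from the reactant at its lowest located minimum, by 0.1 kcal/mol, which counts as about the same.

The step closes with a -48.1 kcal/mol reaction energy in electronic energy between the separate, relaxed molecules of the two sides at M06-2X/def2-TZVP//B3LYP-D3(BJ)/def2-SVP in the gas phase.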